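Question: for the step `CC(=O)/[CH:3]=[S+:9]/[O-:7].C[C:6](C)=[CH:1]CC#N>>CC(=O)[C@@H:3]1[S:9][O:7][C@H:1](CC#N)[C:6]1(C)C`, which bonds change, what does the transition state look like, and how high is the barrier?

On the left, C3 carries an acetyl group and one hydrogen and stands in a double bond to S9. S9 bears a formal positive charge and is joined to O7, which bears a formal negative charge. In the other molecule, C6 carries two methyl groups, C1 carries one hydrogen and a cyanomethyl group, and C6-C1 is the double bond. The step drawn here, read from left to right, is a 1,3-dipolar cycloaddition of a sulfine (a thiocarbonyl oxide) to an alkene. This sulfine has two forms, and this step starts from the one with the larger group on carbon across from the oxygen; its barrier and reaction energy count from that form alone. Partner A is `CC(=O)/[CH:3]=[S+:9]/[O-:7]`, which bears C3, O7 and S9, and partner B is `C[C:6](C)=[CH:1]CC#N`, which bears C1 and C6.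

Two bonds must form, C3-C6 and O7-C1. C3-S9 drops to a single bond, and C6-C1 drops to a single bond. C3, S9, O7, C1 and C6 then make up a ring of five atoms, and the formal charges on S9 and O7 are gone in the product.

How long are the two new bonds at the transition state? This transition state is endo, with the acetyl carbonyl group s-trans to the reacting C3-S9 double bond, and its reacting atoms form a ring of five atoms. The optimised structure has C3-C6 at 2.28 Å and O7-C1 at 2.09 Å at the transition state. The ring closes with a C3-C6 distance of 1.57 Å at the product end of the path and an O7-C1 distance of 1.42 Å.

How far has each bond come? Here, by bond order is meant the Wiberg bond order in the IAO basis, by charge the IAO charge, at B3LYP-D3(BJ)/def2-SVP. The bond order of C3-C6 at the transition state, 0.35, and that of O7-C1, 0.35, are about the same. C3-C6 has made 37% of its change in bond order at the transition state, and O7-C1 has made 36% of its change in bond order. C3-C6 and O7-C1 are about equally far along at the transition state, with a synchronicity of 1.00 at the transition state. The remaining bonds of the ring have a bond order of 1.26 for C3-S9 at the transition state, a bond order of 1.13 for S9-O7 and a bond order of 1.42 for C6-C1. The transition state is early, and along the path the bonds change in one stage.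

Which partner gives electrons? In the calculation, partner B has given up 0.18 e of charge at the transition state, and partner A has taken up 0.18 e of charge at the transition state.

How high is the climb? The setting, unless another is named: electronic energy, ωB97X-D/def2-SVP//B3LYP-D3(BJ)/def2-SVP, the gas phase, with a barrier measured from the complex of the two partners. The calculation gives a barrier of 19.5 kcal/mol above the complex of the two partners, in electronic energy at ωB97X-D/def2-SVP//B3LYP-D3(BJ)/def2-SVP in the gas phase.

What does it cost to bend each partner into shape? The electronic distortion energy of partner A at B3LYP-D3(BJ)/def2-SVP in the gas phase, 15.6 kcal/mol, is larger than that of partner B, 10.3 kcal/mol. On the computed balance, the 15.6 kcal/mol of electronic energy to distort partner A, the 10.3 kcal/mol of electronic energy to distort partner B and the electronic interaction energy of -18.9 kcal/mol between them add up to the barrier of 7.0 kcal/mol in electronic energy above the separated molecules at B3LYP-D3(BJ)/def2-SVP in the gas phase.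

Where does the step end? The path closes with a -42.6 kcal/mol reaction energy between the minima at the two ends of the path, in electronic energy at ωB97X-D/def2-SVP//B3LYP-D3(BJ)/def2-SVP in the gas phase. The def2-SVP basis is too small for the bonds of oxidised sulfur. On the same geometries the more reliable ωB97M-V/def2-TZVP gives this step a barrier of 24.6 kcal/mol above the complex of the two partners and a reaction energy of -30.9 kcal/mol.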